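`[H]/[N:6]=[O+:5]/[CH2-:2].O=[CH:4]O`

Five atoms make up the ring of reacting atoms at the saddle point: C2, O5 and N6 from `[H]/[N:6]=[O+:5]/[CH2-:2]`, C4 and H4 from `O=[CH:4]O`. What has to happen within that ring? The drawn structures answer this much. H4 starts on C4, the carbonyl carbon of `O=[CH:4]O`, and ends on C2, the methylene end that carries the formal negative charge. C4-H4 breaks, C2-H4 forms, and N6-C4 forms, all in the same step. The product is `[CH3:2][O:5][NH:6][C:4](=O)O`, in which C2 has become a methyl carbon and N6 carries the carboxyl group.

What has to be known before any height is quoted? The convention: energies are given in electronic energy at B3LYP-D3(BJ)/def2-SVP in the gas phase, unless something else is named, and a barrier is counted from the separated molecules. The saddle point and the minima on both sides were optimised at B3LYP-D3(BJ)/def2-SVP, and every other level enters as a single point on those geometries.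

A sceptic then asks three things. What part does the dispersion term play in the barrier? How does the barrier answer to a change of level? And what are the heights themselves?

On the dispersion term the calculation gives a direct statement: at B3LYP-D3(BJ)/def2-SVP, in electronic energy, the D3(BJ) dispersion term lowers the barrier, counted from the separated molecules, by 3.5 kcal/mol.

Next comes the change of level, one level after another. According to the calculation, in electronic energy in the gas phase, the change from B3LYP-D3(BJ)/def2-SVP to M06-2X/def2-TZVP//B3LYP-D3(BJ)/def2-SVP raises the barrier, counted from the separated molecules, by 2.9 kcal/mol. For the other level the calculation finds that in electronic energy in the gas phase, the change from B3LYP-D3(BJ)/def2-SVP to ωB97M-V/def2-TZVP//B3LYP-D3(BJ)/def2-SVP raises the barrier, counted from the separated molecules, by 2.3 kcal/mol.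

Only the heights themselves remain open. How high is the saddle point at each of these levels, for this one transfer of H4 across the ring? The calculation finds that the barrier in electronic energy above the separated molecules in the gas phase, always with the saddle point and the minima on both sides as optimised at B3LYP-D3(BJ)/def2-SVP, comes to 6.9 kcal/mol at B3LYP-D3(BJ)/def2-SVP, 10.4 kcal/mol at B3LYP/def2-SVP, 9.8 kcal/mol at M06-2X/def2-TZVP and 9.2 kcal/mol at ωB97M-V/def2-TZVP.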